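`C[C:2]1(C)[C:6](=O)[O:3][C@@H:9]1c1ccncc1>>C[C:2](C)=[CH:9]c1ccncc1.O=[C:6]=[O:3]`

`C[C:2]1(C)[C:6](=O)[O:3][C@@H:9]1C1OCCO1>>C[C:2](C)=[CH:9]C1OCCO1.O=[C:6]=[O:3]`

One class holds both reactions shown: taken from left to right as drawn, either one is a loss of carbon dioxide from a beta-lactone ([2+2] cycloreversion to an alkene).

The single change between the two structures is the group on C9: the 4-pyridyl member carries a pyridine ring there, joined through the ring carbon opposite the nitrogen, and the 1,3-dioxolan-2-yl member carries a five-membered ring with two oxygens, joined through the carbon between those oxygens. On the left-hand side of each reaction stands one molecule, built on a four-membered lactone ring of C2, C6, O3 and C9. C2 bears two methyl groups, C6 is the carbonyl carbon, and O3 links C6 to C9. On the right-hand side stand two molecules: an alkene and carbon dioxide. The same bonds change in both members. C2-C6 breaks, and C9-O3 breaks. C2-C9 rises to a double bond, which is the alkene of the right-hand side. O3-C6 rises to a double bond, and C6 and O3 end up in carbon dioxide. The changed group sits directly on C9, an atom whose bonds change, on both sides of the reaction: on the left on a carbon of the lactone ring, on the right on a carbon of the alkene.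

Both reaction energies are defined alike: the difference between the separate, relaxed molecules of the two sides, with the left-hand side subtracted; reaction energies are ranked with their signs, the more negative being the lower, and not ranked at 1.0 kcal/mol or less apart; the four reaction energies are computed at B3LYP-D3(BJ)/def2-SVP for the gas phase; the same structures, optimised at B3LYP-D3(BJ)/def2-SVP, are used for both kinds of energy, and the harmonic frequencies come from that level; each free energy is that of ideal gases at 1 atm and 298.15 K; two product molecules have more free motion than the one reactant had, and only the free energy counts that gain of entropy.

In electronic energy the 4-pyridyl member shows a reaction energy of -10.9 kcal/mol, the 1,3-dioxolan-2-yl member one of -6.7 kcal/mol; the two differ by 4.2 kcal/mol, with the 4-pyridyl member the lower.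

The 4-pyridyl member's reaction energy in free energy amounts to -24.7 kcal/mol, the 1,3-dioxolan-2-yl member's to -22.1 kcal/mol; the 4-pyridyl member's reaction energy is the lower of the two, by 2.6 kcal/mol.

Run the 1,3-dioxolan-2-yl member's reaction forwards and the 4-pyridyl member's backwards, on paper: the energy of that exchange is the 1,3-dioxolan-2-yl member's reaction energy less the 4-pyridyl member's.

The shifts from electronic energy to free energy are -13.8 kcal/mol (the 4-pyridyl member) and -15.4 kcal/mol (the 1,3-dioxolan-2-yl member); that takes the difference from +4.2 kcal/mol to +2.6 kcal/mol: a change of 1.6 kcal/mol.

Within the class (196 counted pairs from 106 reactions), 0.4 kcal/mol is the median size of a difference's change, 13.7 kcal/mol that of a reaction energy's shift; in eight pairs out of ten the change is 0.7 kcal/mol or less; ranking is possible in electronic energy for 140 pairs: in free energy the ranking comes out the same in 133, opposite in none, too close to call in 7; that count includes this pair.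

Looking ahead to the next pair of this class, no correction is applied: the difference in electronic energy is taken over in free energy, and eight times out of ten that misses by 0.7 kcal/mol or less; the lower member stays the lower in 133 of 140 pairs that can be ranked; the 0.4 kcal/mol of a difference compares with 13.7 kcal/mol for a reaction energy on its own: at least double; the counts compare one setting with the other and give no verdict on the harmonic treatment.

For this pair the rule is off by 1.6 kcal/mol, a miss outside the 0.7 kcal/mol that covers eight pairs in ten; and the 4-pyridyl member keeps the lower reaction energy from electronic energy to free energy.

How often such an estimate holds was counted on some computed cases of the class; for further cases it may hold less often.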